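`C[N:7]=[N+:2]=[N-:5].c1cc(C[C:4]#[CH:1])co1>>C[n:7]1[n:2][n:5][cH:1][c:4]1Cc1ccoc1`

`COC[N:7]=[N+:2]=[N-:5].c1cc(C[C:4]#[CH:1])co1>>COC[n:7]1[n:2][n:5][cH:1][c:4]1Cc1ccoc1`

The pair shown is made of two reactions of a single class: from left to right as drawn, a 1,3-dipolar cycloaddition of an azide to an alkyne each time.

The single change between the two structures is the group on N7: a methyl group in the methyl member, a methoxymethyl group in the methoxymethyl member. On the left-hand side of each reaction stand two molecules. One is the azide, a chain N7, N2, N5 with the varied group on N7. The other, identical in both members, is a terminal alkyne: C1 carries hydrogen, and C4 carries a methylene group linked to a furan ring. On the right-hand side stands one molecule, a triazole whose ring of five atoms runs N7, N2, N5, C1, C4. In both members the right-hand side has two bonds that the left-hand side lacks: N7-C4 forms and N5-C1 forms. No bond is gone between the labelled atoms. C4-C1, a triple bond on the left-hand side, is a ring bond on the right-hand side, and N2-N5, a double bond on the left-hand side, is a ring bond too. The changed group sits on N7 on both sides, an atom whose bonds change: in the azide at the end of the chain, in the triazole on a ring nitrogen bonded to C4. In the methoxymethyl member its methylene carbon is bonded to N7, and its oxygen is bonded to that carbon.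

The four reaction energies are electronic energies, computed at B3LYP-D3(BJ)/def2-SVP; the four numbers rest on the structures optimised in the gas phase; lower means further towards the negative; at 1.0 kcal/mol or less apart, two reaction energies are too close to call; a reaction energy is, for both members, the difference between the separate, relaxed molecules of the two sides, left-hand side subtracted from right-hand side.

In the gas phase, -76.7 kcal/mol is computed as the reaction energy of the methyl member, -77.9 kcal/mol as that of the methoxymethyl member; the methoxymethyl member's reaction energy is the lower of the two, by 1.2 kcal/mol.

The methyl member has a reaction energy of -78.8 kcal/mol in a conductor-like polarizable continuum model of acetonitrile, the methoxymethyl member one of -78.8 kcal/mol; the two are the same to the tenth: too close to call.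

The difference, the methoxymethyl member's reaction energy less the methyl member's, is itself a reaction energy: that of a formal exchange, the methoxymethyl member's reaction run forwards and the methyl member's run backwards.

Between the gas phase and the conductor-like model of acetonitrile the shifts in reaction energy are -2.1 kcal/mol for the methyl member, -0.9 kcal/mol for the methoxymethyl member; that takes the difference from -1.2 kcal/mol to 0.0 kcal/mol: a change of 1.2 kcal/mol.

For this class the count runs over 420 pairs, which draw on 327 reactions: a pair's difference changes by a median of 0.4 kcal/mol, against 1.2 kcal/mol for a reaction energy alone, both as sizes; in eight pairs out of ten the change is 1.0 kcal/mol or less; a lower member is named in the gas phase in 264 pairs; in the conductor-like model of acetonitrile that member stays lower in 215, gives way in 1, and the call is too close in 48; this pair is part of that count.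

For a pair of the class that was not counted, estimate the difference in the conductor-like model of acetonitrile by the one in the gas phase; eight times out of ten the two lie within 1.0 kcal/mol; the ranking is kept in 215 of 264 ranked pairs; single reaction energies are shifted at least twice as much, 1.2 kcal/mol against 0.4 kcal/mol in the median; the counts compare one setting with the other and give no verdict on the continuum model.

For this pair the rule is off by 1.2 kcal/mol, a miss outside the 1.0 kcal/mol that covers eight pairs in ten; in the gas phase the lower reaction energy belongs to the methoxymethyl member; in the conductor-like model of acetonitrile the call is too close.

How often such an estimate holds was counted on some computed cases of the class; for further cases it may hold less often.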